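Start at the reactant end of the path, with every bond still as drawn on the left: `CC(C)/C=[S+]/[O-]` and `C=Cc1ccc(Br)cc1`. With labels on the reacting atoms, the whole change reads `CC(C)/[CH:5]=[S+:7]/[O-:2].Brc1ccc([CH:4]=[CH2:8])cc1>>CC(C)[C@H:5]1[S:7][O:2][C@@H:4](c2ccc(Br)cc2)[CH2:8]1`. As drawn, from left to right, this step is a 1,3-dipolar cycloaddition of a sulfine (a thiocarbonyl oxide) to an alkene.

Take the sulfine. C5 is a carbon with one hydrogen and an isopropyl group on it, joined by a double bond to S7. S7 carries the formal plus charge and is bonded to O2, which carries the formal minus charge and has nothing else attached. The three-atom chain that reacts runs C5, S7, O2, and the branch carbon of the isopropyl group stands right next to C5.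

Now the alkene. C4 is the inner carbon of the double bond: it bears one hydrogen and the aryl ring, a benzene ring with bromine at the position opposite the alkene. C8 is the outer carbon, a methylene end with two hydrogens.

Two new bonds join these molecules. C5-C8 forms between the carbon bearing the isopropyl group and the methylene end of the alkene. O2-C4 forms between the oxygen and the carbon bearing the aryl ring. The oxygen end of the sulfine goes to the alkene carbon with the substituent, and the carbon end goes to the bare methylene. C5-S7 drops to a single bond, and C8-C4 drops to a single bond. S7-O2 is drawn single on both sides of the arrow. The formal charges on S7 and O2 are gone on the right, where the product is drawn neutral.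

That product, `CC(C)[C@@H:5]1[CH2:8][C@H:4](c2ccc(Br)cc2)[O:2][S:7]1`, is one ring, closed through C5, S7, O2, C4 and C8 in that order. Sulfur in it has two single bonds, one to C5 and one to O2. The isopropyl group stays on C5, the aryl ring stays on C4, and C8 lies between them as the ring methylene. C5 and C4 are both stereocentres as drawn, each with one hydrogen. The bromine is attached to the aryl ring on both sides of the arrow.

The calculation has the reacting atoms in a ring of five atoms at the saddle point, endo, and it follows the path from there down to both ends.

How far a bond has come means the share that it has made of its change in Wiberg bond order between the path's two ends; energies are electronic, at B3LYP-D3(BJ)/def2-SVP, in the gas phase, counted from the complex of the two partners. The step has a barrier of 14.0 kcal/mol and a reaction energy of -33.3 kcal/mol. At the saddle point C5-C8 measures 2.11 Å (bond order 0.45) and O2-C4 measures 2.48 Å (bond order 0.19). At the saddle point the two forming bonds have come 32% of their way on the mean; its class, 299 steps computed alike, has a median of 37%, with eight of ten from 33% to 39%: this step lies at the lower edge of that span, within a point of its end. Cut in two at their median reaction energy, -30.6 kcal/mol, these steps part so: the more downhill half has its saddle points at a median of 36%, the other half at 38%: in this class the bonds have come less far at the saddle points of the more downhill steps; this step is of the more downhill half. Beside two other classes computed alike, from the most downhill on, each with its median reaction energy and the median of how far the bonds have come at its saddle points: 65 steps of the kind a loss of carbon dioxide from a dioxazolone to an isocyanate (the Lossen type): -46.0 kcal/mol, 45%; this step's own class, 299 steps: -30.6 kcal/mol, 37%; 32 steps of the kind a [2+2] cycloreversion of a cyclobutanone to a ketene and an alkene: +22.7 kcal/mol, 52%. Within 4 points of the median of this step's class: there lie eight of ten or more of its steps, and so much a next step of the class has to allow for; less far the more downhill that next step is. Oxidised sulfur needs a larger basis than def2-SVP. With the geometries unchanged, a better level, ωB97M-V/def2-TZVP, gives this step a barrier of 22.3 kcal/mol and a reaction energy of -29.0 kcal/mol. At ωB97M-V/def2-TZVP the median reaction energy for this step's class would be about -27 kcal/mol in place of -30.6 kcal/mol.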